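`O=[c:1]1[o:5][c:6](-c2ccccc2)[n:8][n:7]1-c1cccc(Cl)c1`

What becomes of C6-O5 and N7-C1, the two ring bonds at stake in this drawing? `O=[c:1]1[o:5][c:6](-c2ccccc2)[n:8][n:7]1-c1cccc(Cl)c1>>O=[C:1]=[O:5].Clc1cccc([N-:7][N+:8]#[C:6]c2ccccc2)c1`

The step drawn here, read from left to right, is a loss of carbon dioxide from a 1,3,4-oxadiazol-2(3H)-one to a nitrile imine.

What stands on the left? One molecule, built on a five-membered ring of two carbons, two nitrogens and one oxygen. C1 is the carbonyl carbon of that ring, bearing an oxygen outside the ring and bonded to O5 and N7 within it. O5 is bonded to C6, C6 to N8, and N8 to N7.

What sits at these atoms? C6 carries a phenyl group. N7 carries a chlorophenyl group, its chlorine meta to the carbon attached to N7.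

What stands on the right? Two separate molecules. Carbon dioxide consists of C1, O5 and the oxygen that was outside the ring. The other molecule is an open chain of N7, N8 and C6, with the chlorophenyl group at one end and the phenyl group at the other. In that chain N7 has a formal negative charge and N8 a formal positive charge.

Which bonds are gone, and which are new? C6-O5 breaks and N7-C1 breaks, and the ring is cut into two pieces. No pair of atoms is bonded on the right that was apart on the left. What is new lies in two bonds already present: C1-O5 rises to a double bond, and C6-N8 is drawn as a triple bond in the open chain.

The comparison is of electronic energies in the gas phase; both levels are run on one set of geometries, from B3LYP-D3(BJ)/def2-SVP; a reaction energy is the difference between the separate, relaxed molecules of the two sides.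

The reaction energy of this step is 43.8 kcal/mol at M06-2X/def2-TZVP, 47.7 kcal/mol at ωB97M-V/def2-TZVP: a shift of +3.9 kcal/mol.

Over 111 counted steps of this class, the median shift is +2.5 kcal/mol and eight of ten fall between +1.6 kcal/mol and +3.8 kcal/mol; this step, one of those counted, lies over that span.

On a further step of the class, its reaction energy at M06-2X/def2-TZVP plus 2.5 kcal/mol stands for the one at ωB97M-V/def2-TZVP, allowing 1.3 kcal/mol (how far that span reaches from its median); such a margin covers the move from one level to the other and says nothing of the error left at the second.

Applied to this step, the rule turns 43.8 kcal/mol into 46.3 kcal/mol (plus 2.5 kcal/mol), against 47.7 kcal/mol at ωB97M-V/def2-TZVP, a gap of 1.4 kcal/mol, outside the margin.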